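The question is how high the barrier of the step below stands, and how that height depends on where the count starts and on the level of theory.

In `O=[N+]([O-])c1ccc([C:4]#[N+:1][CH2-:8])cc1` a phenyl ring with a para nitro group sits on C4, N1 stands between C4 and C8, and C8 is a methylene end with a negative formal charge. In `c1cc([C:5]#[CH:7])co1` a furan ring sits on C5, and C7 is the terminal alkyne carbon bearing hydrogen. The reaction as drawn is `O=[N+]([O-])c1ccc([C:4]#[N+:1][CH2-:8])cc1.c1cc([C:5]#[CH:7])co1>>O=[N+]([O-])c1ccc([C:4]2=[N:1][CH2:8][CH:7]=[C:5]2c2ccoc2)cc1`. C4-C5 and C8-C7 form. The product holds a new five-membered ring with one nitrogen atom. As drawn, from left to right, this step is a 1,3-dipolar cycloaddition of a nitrile ylide to an alkyne.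

The forecaster thought nitrile ylides reactive enough to add to alkynes easily. It reasoned that the nitro group should blunt the nucleophilicity of the dipole, and that the furan ring should match such a dipole poorly. The forecaster expected a barrier somewhat above that of an unsubstituted nitrile ylide and still low. The forecaster reasoned that a triple bond and a high-energy dipole would give way to two new carbon-carbon sigma bonds and a conjugated ring. The reaction energy should therefore be strongly negative.

Energies are given in electronic energy at ωB97M-V/def2-TZVP//B3LYP-D3(BJ)/def2-SVP in the gas phase, unless something else is named, and a barrier is counted from the separated molecules. The calculation finds an 8.4 kcal/mol barrier in electronic energy above the separated molecules at ωB97M-V/def2-TZVP//B3LYP-D3(BJ)/def2-SVP in the gas phase. The blind forecast of 8.0 kcal/mol for the barrier in electronic energy above the separated molecules at ωB97M-V/def2-TZVP//B3LYP-D3(BJ)/def2-SVP in the gas phase was 0.4 kcal/mol too low, which counts as a hit.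

The other starting point yields a 15.7 kcal/mol barrier in electronic energy above the complex of the two partners at ωB97M-V/def2-TZVP//B3LYP-D3(BJ)/def2-SVP in the gas phase. The same comparison can be made at the level used for the geometries. Counted from the complex of the two partners the barrier in electronic energy at B3LYP-D3(BJ)/def2-SVP in the gas phase is 9.7 kcal/mol higher than counted from the separated molecules. One caution: in a basis of this size each partner borrows the other's basis functions once the two are close, which lowers the complex and the transition state by a few kcal/mol against the separated molecules (basis-set superposition).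

Now the level of theory, with the geometries left alone. With the saddle point and the minima on both sides kept as optimised at B3LYP-D3(BJ)/def2-SVP, the barrier in electronic energy above the separated molecules in the gas phase comes to 3.2 kcal/mol at B3LYP-D3(BJ)/def2-SVP, 5.2 kcal/mol at B3LYP-D3(BJ)/def2-TZVP, 4.2 kcal/mol at PBE0-D3(BJ)/def2-TZVP, 9.2 kcal/mol at ωB97X-D/def2-TZVP and 8.4 kcal/mol at ωB97M-V/def2-TZVP. With the functional kept, in electronic energy in the gas phase, the change from B3LYP-D3(BJ)/def2-SVP to B3LYP-D3(BJ)/def2-TZVP//B3LYP-D3(BJ)/def2-SVP raises the barrier, counted from the separated molecules, by 2.0 kcal/mol. With the functional exchanged as well, in electronic energy in the gas phase, the change from B3LYP-D3(BJ)/def2-SVP to PBE0-D3(BJ)/def2-TZVP//B3LYP-D3(BJ)/def2-SVP moves the barrier, counted from the separated molecules, by 1.0 kcal/mol, which counts as about the same. The third shift completes the set: in electronic energy in the gas phase, the change from B3LYP-D3(BJ)/def2-SVP to ωB97X-D/def2-TZVP//B3LYP-D3(BJ)/def2-SVP raises the barrier, counted from the separated molecules, by 6.0 kcal/mol.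

That leaves the end of the step. The path closes with a -89.3 kcal/mol reaction energy in electronic energy between the minima at the two ends of the path at ωB97M-V/def2-TZVP//B3LYP-D3(BJ)/def2-SVP in the gas phase. The geometries' own level gives a -82.1 kcal/mol reaction energy in electronic energy between the minima at the two ends of the path at B3LYP-D3(BJ)/def2-SVP in the gas phase. The two sides taken apart come to a -96.7 kcal/mol reaction energy in electronic energy between the separate, relaxed molecules of the two sides at ωB97M-V/def2-TZVP//B3LYP-D3(BJ)/def2-SVP in the gas phase. The blind forecast of -66.0 kcal/mol for the reaction energy in electronic energy between the separate, relaxed molecules of the two sides at ωB97M-V/def2-TZVP//B3LYP-D3(BJ)/def2-SVP in the gas phase was 30.7 kcal/mol too high.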